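Start with what sits around the reacting atoms in `C[N@@+:6](c1cccc(C#N)c1)([CH2:8][C:4]#[CH:9])[O-:5]>>C[N:6](c1cccc(C#N)c1)[O:5][CH:9]=[C:4]=[CH2:8]`. The step drawn here, read from left to right, is a [2,3] shift of propargylamine N-oxides to O-allenyl hydroxylamines. N6 bears four groups and a formal positive charge: a methyl group, a benzene ring with a cyano group meta to N6, O5 with a formal negative charge, and the methylene carbon C8. C8 is bonded to C4, which has no hydrogen and is triple-bonded to C9, the alkyne end with one hydrogen. C9-O5 forms. C8-N6 breaks, and the product has three groups on a neutral N6, with a neutral O5 bonded to N6 and C9. C4-C8 rises to a double bond. C9-C4, triple in the reactant, is a double bond in the product. C4 is the centre of the allene, with O5 and one hydrogen on C9 at one end and two hydrogens on C8 at the other. Every structure stays as optimised in the gas phase; a solvent model changes the energy alone; the zero of every barrier is the reactant at its lowest located minimum; every barrier here is an electronic energy at B3LYP-D3(BJ)/def2-SVP. The barrier of this step is 14.4 kcal/mol in a conductor-like polarizable continuum model of acetonitrile, 13.6 kcal/mol in the SMD (solvation model based on density) continuum model of acetonitrile, a shift of -0.8 kcal/mol with the change of model. Taking the 36 counted steps of the class together, the same change of model shifts the barrier by -1.1 kcal/mol in the median, and by -1.7 kcal/mol to -0.8 kcal/mol in eight of ten; this step belongs to those counted and lies at the upper edge of that span. Where a further step of this class comes in, the class's rule gives that step's barrier in the SMD model of acetonitrile as the one in the conductor-like model of acetonitrile less 1.1 kcal/mol; the margin that goes with the estimate is 0.6 kcal/mol, the span's greatest distance from the median; the margin takes up the spread of the shift: how near a continuum model comes to a real solvent is another matter; more than half of the median shift is margin here (0.6 kcal/mol of 1.1 kcal/mol): the direction carries to a further step, the size much less so. With this step's own numbers the rule reads 14.4 kcal/mol less 1.1 kcal/mol, or 13.3 kcal/mol, and the calculation in the SMD model of acetonitrile has 13.6 kcal/mol, so that 0.3 kcal/mol lies between the two, inside the margin; had nothing been taken off, 0.8 kcal/mol would lie between the two. On the same geometries the more reliable ωB97M-V/def2-TZVP puts this step's gas-phase barrier 9.9 kcal/mol higher than B3LYP-D3(BJ)/def2-SVP does.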